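The bonds to be broken in `FC(F)(F)[C:4]1=[C:7](c2ccncc2)[C@H:3]2CC[C@@H:9]1[C:8]2=[O:5]>>[O+:5]#[C-:8].FC(F)(F)[C:4]1=[CH:9]CC[CH:3]=[C:7]1c1ccncc1` are C3-C8 and C9-C8, and the bonds that change their order are C3-C7, C4-C9, C7-C4 and C8-O5.

The step drawn here, read from left to right, is a cheletropic loss of carbon monoxide from a cyclic ketone to a diene.

The reactant is a bridged bicyclic ketone. C3 and C9 are its two bridgeheads, each drawn as a stereocentre and each carrying one hydrogen. Three bridges link them. The one-atom bridge is the carbonyl carbon C8, which is doubly bonded to O5 and has C3 and C9 as its only other neighbours. The second bridge is the pair C7 and C4, joined by a drawn double bond, with C7 bonded to C3 and C4 bonded to C9. The third bridge is a pair of unlabelled methylene groups that carry only hydrogen. The two carbon bridges and the bridgeheads make up a six-membered ring, and C8 closes two five-membered rings across it. C7 bears a pyridine ring, joined through the ring carbon para to its nitrogen. C4 bears the trifluoromethyl group. Both substituents thus stand on the alkene carbons of the reactant, and the atoms of the departing unit, C8 and O5, bear none.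

With C3-C8 and C9-C8 broken, C8 and O5 leave as carbon monoxide, drawn with a triple bond C8-O5 and with formal charges of minus on carbon and plus on oxygen. The six-membered ring remains as a ring diene: C3-C7 rises to a double bond, C4-C9 rises to a double bond, and C7-C4 drops to a single bond. C3 and C9 are now alkene carbons with one hydrogen each and are no longer stereocentres, while the pyridine ring and the trifluoromethyl group stand on the two inner carbons of the diene.

B3LYP-D3(BJ)/def2-SVP for energies, geometries and harmonic frequencies alike, an ideal gas at 298.15 K and 1 atm; in this class one molecule passes through the saddle point, and barriers count from the reactant at its lowest located minimum. From electronic to Gibbs free energy a barrier adds three changes: zero-point energy, thermal enthalpy, and entropy times minus the temperature. A correction of -3.1 kcal/mol leads from 34.7 kcal/mol in electronic energy to 31.6 kcal/mol in free energy. The entropy term alone comes to -0.9 kcal/mol: a single molecule keeps its translation and nearly all its rotation on the way to the saddle point. Four in five of 383 counted reactions of the class show a correction from -3.6 kcal/mol to -2.4 kcal/mol, median -3.0 kcal/mol; here it lies inside that range. What to try on a further reaction of the class: take off 3.0 kcal/mol, allow a margin of 0.6 kcal/mol; at least four cases in five stayed inside that. For this reaction the median correction gives 31.7 kcal/mol, the computed barrier 31.6 kcal/mol: a gap of 0.1 kcal/mol, inside the margin.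

How often such an estimate holds was counted on some computed cases of the class; for further cases it may hold less often.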